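On seeing the two structures, the forecaster thought of their reacting ends. The step as drawn is `COc1cccc(/[CH:9]=[N+:4](/C)[O-:7])c1.C[C:6]#[CH:8]>>COc1cccc([C@@H:9]2[N:4](C)[O:7][CH:8]=[C:6]2C)c1`. As drawn, from left to right, this step is a 1,3-dipolar cycloaddition of a nitrone to an alkyne. Partner A is `COc1cccc(/[CH:9]=[N+:4](/C)[O-:7])c1`, which bears N4, O7 and C9, and partner B is `[CH:8]#[C:6]C`, which bears C6 and C8.

In partner A, N4 stands between C9 and O7 and bears a methyl group. N4 carries a formal positive charge and O7 a formal negative charge. C9 bears the aryl ring, whose methoxy group stands meta to C9. In partner B, C6 bears a methyl group and C8 is the terminal carbon. The bonds C9-C6 and O7-C8 form, so a five-membered ring closes, holding C9, N4, O7, C8 and C6 in that order. C9-N4 drops to a single bond, and C6-C8 is drawn as a double bond in the product.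

The forecaster reasoned that the methoxyphenyl group would conjugate with the dipole and stabilize it. That should raise the barrier slightly relative to a bare nitrone. The forecaster judged the pairing of atoms in this step to be the less favored regiochemical channel. It reasoned that this pairing brings the aryl-bearing C9 to the methyl-bearing C6. It reasoned too that the more nucleophilic terminus C8 would meet the dipole oxygen and miss the dipole carbon. The barrier was therefore expected to lie somewhat above that of a simple nitrone and alkyne. The forecaster expected C9-C6 to be the longer contact at the transition state, since C6 should be the less nucleophilic alkyne carbon. O7-C8 should be the shorter contact, with the small oxygen terminus meeting the terminal alkyne carbon. The forecaster pictured a central transition state, roughly midway in bond formation.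

Now the geometry of the saddle point, where the reacting atoms form a ring of five atoms. The optimised structure has C9-C6 at 2.23 Å at the transition state, with C9-C6 at 1.52 Å at the product end of the path as the bond it becomes. The blind forecast of 2.25 Å for C9-C6 at the transition state came out 0.02 Å too long, which counts as a hit. The oxygen-carbon contact stands at O7-C8 at 2.03 Å, with O7-C8 at 1.36 Å at the product end of the path as its finished form. The blind forecast of 2.10 Å for O7-C8 at the transition state came out 0.07 Å too long, which counts as a hit.

The electrons come next. The bond orders are of Wiberg's kind, in the IAO basis and the charges are IAO charges, at B3LYP-D3(BJ)/def2-SVP. In those terms the calculation has a C9-C6 bond order of 0.32 at the transition state and an O7-C8 bond order of 0.37. Alongside them stand a C9-N4 bond order of 1.32, a C6-C8 bond order of 2.45 and an N4-O7 bond order of 1.20. C9-C6 has covered 33% of the way to its product bond order, and O7-C8 has covered 34% of the way to its product bond order. The two forming bonds have made 33% of their change in bond order on average. The blind forecast that the transition state would be central does not hold: the saddle point is early. The path has a single stage.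

What of the charges on the atoms that bond? The oxygen terminus runs from O7 with a charge of -0.51 e at the reactant end of the path to O7 with a charge of -0.41 e at the transition state. The terminal alkyne carbon runs from C8 with a charge of -0.24 e at the reactant end of the path to C8 with a charge of -0.16 e at the transition state. Between the partners, the calculation has a net charge of 0.01 e on partner A at the transition state and a net charge of -0.01 e on partner B at the transition state.

The frontier orbitals of the separate molecules are the next thing to look at. Partner A has the HOMO of partner A at -5.6 eV at B3LYP-D3(BJ)/def2-SVP and the LUMO of partner A at -1.4 eV at B3LYP-D3(BJ)/def2-SVP. Partner B has the HOMO of partner B at -7.3 eV at B3LYP-D3(BJ)/def2-SVP and the LUMO of partner B at 1.3 eV at B3LYP-D3(BJ)/def2-SVP. Across the two partners, the gap from the HOMO of partner A to the LUMO of partner B at B3LYP-D3(BJ)/def2-SVP, 6.9 eV, is larger than the gap from the HOMO of partner B to the LUMO of partner A at B3LYP-D3(BJ)/def2-SVP, 5.9 eV.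

Energies remain. The level is ωB97M-V/def2-TZVP//B3LYP-D3(BJ)/def2-SVP in the gas phase, the energies are given in electronic energy and a barrier is counted from the separated molecules, unless something else is named. For the step as a whole, the calculation gives a reaction energy of -44.5 kcal/mol at ωB97M-V/def2-TZVP//B3LYP-D3(BJ)/def2-SVP in the gas phase, in electronic energy, between the separate, relaxed molecules of the two sides. To reach the saddle point, each partner must first change shape. The electronic distortion energy of partner B at B3LYP-D3(BJ)/def2-SVP in the gas phase, 11.8 kcal/mol, is smaller than that of partner A, 18.1 kcal/mol. The contact of the two brings an electronic interaction energy of -15.2 kcal/mol between the two distorted partners at the transition state at B3LYP-D3(BJ)/def2-SVP in the gas phase. The 18.1 kcal/mol of electronic energy to distort partner A, the 11.8 kcal/mol of electronic energy to distort partner B and the electronic interaction energy of -15.2 kcal/mol between them add up to the barrier of 14.7 kcal/mol in electronic energy above the separated molecules at B3LYP-D3(BJ)/def2-SVP in the gas phase. The climb itself comes out as a barrier of 18.8 kcal/mol at ωB97M-V/def2-TZVP//B3LYP-D3(BJ)/def2-SVP in the gas phase, in electronic energy, above the separated molecules. The blind forecast of 19.0 kcal/mol for the barrier in electronic energy above the separated molecules at ωB97M-V/def2-TZVP//B3LYP-D3(BJ)/def2-SVP in the gas phase came out 0.2 kcal/mol too high, which counts as a hit.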